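In the forecaster's view the trifluoromethyl group made the aryl alkyne in `C=CC[N+:4](=[CH2:1])[O-:6].FC(F)(F)c1ccc([C:8]#[CH:9])cc1>>C=CC[N:4]1[CH2:1][C:8](c2ccc(C(F)(F)F)cc2)=[CH:9][O:6]1` an electron-poor one. As drawn, from left to right, this step is a 1,3-dipolar cycloaddition of a nitrone to an alkyne. Partner A is `C=CC[N+:4](=[CH2:1])[O-:6]`, which bears C1, N4 and O6, and partner B is `[CH:9]#[C:8]c1ccc(C(F)(F)F)cc1`, which bears C8 and C9.

Which atoms have to meet? In partner A, N4 carries the allyl group and stands between the methylene carbon C1 and the oxygen O6, with a formal positive charge on N4 and a formal negative charge on O6. In partner B, C8 bears the aryl ring and C9 is the terminal carbon. As drawn, C1-C8 forms and O6-C9 forms. C1-N4 drops to a single bond, and C8-C9 goes from a triple bond to a double bond. The ring of the product holds five atoms: N4, C1, C8, C9 and O6. The formal charges are gone from the drawing of the product.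

Which of the two new bonds should lead at the transition state? The forecaster reasoned that O6 was the more nucleophilic end of partner A. It reasoned that C9 was the more accessible and more electrophilic end of partner B, polarised by the aryl group. It concluded that O6-C9 should be further along than C1-C8, which would form at the aryl-bearing carbon. From this picture the forecaster inferred a definite length for each forming bond, with O6-C9 the shorter of the two.

How high should the climb be? The forecaster argued that the trifluoromethyl group would lower the orbital energies of the alkyne and trim the barrier somewhat. The forecaster also assumed that alkynes would be less reactive than alkenes, and it reasoned that the complex of the two partners would add some binding to the count.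

What should the transition state look like? The forecaster reasoned that trading a triple bond for a five-membered ring would make the step strongly exothermic. It inferred that the transition state should be early, with both forming bonds still long.

Now to the calculation, beginning with the kind of path it describes. The saddle point between the two ends carries a single imaginary frequency of 421i cm-1, and along the path the bonds change in one stage.

How high is the saddle point? The level is B3LYP-D3(BJ)/def2-TZVP//B3LYP-D3(BJ)/def2-SVP in the gas phase, the energies are given in electronic energy and a barrier is counted from the complex of the two partners, unless something else is named. The barrier in electronic energy above the complex of the two partners in the gas phase, always with the saddle point and the minima on both sides as optimised at B3LYP-D3(BJ)/def2-SVP, comes to 15.3 kcal/mol at B3LYP-D3(BJ)/def2-SVP, 14.5 kcal/mol at B3LYP-D3(BJ)/6-31G(d), 18.9 kcal/mol at M06-2X/def2-TZVP, 18.2 kcal/mol at ωB97M-V/def2-TZVP and 17.7 kcal/mol at B3LYP-D3(BJ)/def2-TZVP. The blind forecast of 14.0 kcal/mol for the barrier in electronic energy above the complex of the two partners at B3LYP-D3(BJ)/def2-TZVP//B3LYP-D3(BJ)/def2-SVP in the gas phase lies 3.7 kcal/mol under the calculated value.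

What does the whole step release? The calculation places the two ends of the step at a -39.0 kcal/mol reaction energy between the minima at the two ends of the path, in electronic energy at B3LYP-D3(BJ)/def2-TZVP//B3LYP-D3(BJ)/def2-SVP in the gas phase.

How far apart are the reacting atoms at the saddle point? The optimised structure has C1-C8 measuring 2.26 Å at the transition state. The forecast of 2.30 Å for C1-C8 is 0.04 Å longer than the calculated value and counts as a hit. The second forming bond appears with O6-C9 measuring 1.99 Å. The forecast of 2.12 Å for O6-C9 is 0.13 Å longer than the calculated value and counts as a hit. The closed ring has C1-C8 measuring 1.51 Å at the product end of the path and O6-C9 measuring 1.35 Å.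

What has happened to the bonds that the partners bring along? By bond order is meant the Wiberg bond order in the IAO basis, by charge the IAO charge, at B3LYP-D3(BJ)/def2-SVP. Among these bonds, the saddle point has a bond order of 1.43 for C1-N4 at the transition state, a bond order of 2.42 for C8-C9 and a bond order of 1.20 for N4-O6.

How much charge crosses between the partners on the way up? Partner A has given up 0.09 e of charge at the transition state, and partner B has taken up 0.09 e of charge at the transition state.

Which motion carries the system over the saddle point? C1-C8 makes up 60% of the stretching of the two forming bonds in the imaginary mode, and O6-C9 makes up 40% of the stretching of the two forming bonds in the imaginary mode.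

How do the two forming bonds compare? The bond order of C1-C8 at the transition state, 0.30, is smaller than that of O6-C9, 0.38. Along the path O6-C9 and C1-C8 change together, and at the transition state, O6-C9 and C1-C8 are about equally far along.

Where on the path does the saddle point lie? C1-C8 stands at 30% of its change in bond order at the transition state, and O6-C9 stands at 33% of its change in bond order. On average the two forming bonds stand at 32% of their change in bond order. The blind forecast that the transition state would be early holds: this is an early transition state.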